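Start with what sits on the reacting atoms in the drawing, and keep it in front of you: `C[S@:4](=[O:8])[S:5][CH2:1]Cc1ccccc1>>C[S:4][OH:8].c1ccc(C[CH:1]=[S:5])cc1`. The step drawn here, read from left to right, is a syn elimination of a thiosulfinate over five centres, giving a thiocarbonyl compound and a sulfenic acid. What do you see at the sulfur end? S4 carries a methyl group, the doubly bonded oxygen O8 and a single bond to the second sulfur, S5, and it is a stereocentre as drawn. And at the carbon end? S5 is bonded to C1, a methylene carbon that bears H1 and a benzyl group. Now follow the bonds. H1 passes from C1 to O8: H1-C1 breaks, and the new bond H1-O8 forms. S5-S4 breaks in the same step. C1-S5 rises to a double bond, and S4-O8 drops to a single bond. Which atoms go where? The sulfenic acid `C[S:4][OH:8]` holds S4, O8 and H1, and the thiocarbonyl compound `[S:5]=[CH:1]Cc1ccccc1` holds C1 and S5. At the saddle point, H1, C1, S5, S4 and O8 form a ring of five atoms. Every structure stays as optimised in the gas phase; a solvent model changes the energy alone; every barrier is taken from the reactant at its lowest located minimum; every barrier here is an electronic energy at B3LYP-D3(BJ)/def2-SVP. For this step the calculation gives a barrier of 19.3 kcal/mol in a conductor-like polarizable continuum model of acetonitrile and of 18.5 kcal/mol in the SMD (solvation model based on density) continuum model of acetonitrile; the shift with the change of model is -0.8 kcal/mol. With 89 steps of this class counted, the barrier shifts by a median of -0.5 kcal/mol, in eight of ten steps by -0.7 kcal/mol to -0.3 kcal/mol; this step belongs to those counted and lies below that span. Turning to a further step of this class, take 0.5 kcal/mol off the value in the conductor-like model of acetonitrile, and the result estimates that step's barrier in the SMD model of acetonitrile; the margin on that is 0.2 kcal/mol, the farthest that the span runs from its median; such a margin leaves each model's own error aside. This step's barrier by the rule is 19.3 kcal/mol less 0.5 kcal/mol, which is 18.8 kcal/mol; computed in the SMD model of acetonitrile, the barrier is 18.5 kcal/mol; the gap, 0.3 kcal/mol, lies outside the margin; with nothing taken off the gap would be 0.8 kcal/mol. A basis as small as def2-SVP describes oxidised sulfur poorly. On the same geometries the more reliable ωB97M-V/def2-TZVP puts this step's gas-phase barrier 11.7 kcal/mol higher than B3LYP-D3(BJ)/def2-SVP does.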